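An ethyl group, a methyl group and a cyano group sit on or next to the reacting atoms in `CC/[CH:1]=[CH:5]/[C:9](C)=[CH2:3].N#C[C:4]#[CH:7]>>CC[C@@H:1]1[CH:5]=[C:9](C)[CH2:3][C:4](C#N)=[CH:7]1`. As drawn, from left to right, this step is a Diels-Alder reaction with an alkyne as the dienophile. The diene runs C1, C5, C9, C3: two carbon-carbon double bonds, C1-C5 and C3-C9, joined through the single bond C5-C9, with C1-C5 drawn trans. Its two ends differ. C1 carries the ethyl group and one hydrogen, and C3 is a plain methylene end with two hydrogens. Its two inner atoms differ as well: C5 has one hydrogen and C9 has the methyl group. The alkyne is a small molecule built around the triple bond C4-C7, with the cyano group on C4 and one hydrogen on C7. As drawn, the methylene end C3 pairs with C4, the alkyne carbon bearing the cyano group, and the ethyl-bearing end C1 pairs with C7, the alkyne carbon bearing the hydrogen. Two new bonds form, C3-C4 and C1-C7. C5-C9 rises to a double bond. C3-C9 drops to a single bond, and C1-C5 drops to a single bond too. C4-C7, a triple bond as drawn, is a double bond in the product. New in the product is a six-membered carbon ring with two double bonds in it. C3 is now a ring methylene, and C1, bearing the ethyl group and one hydrogen, is a stereocentre drawn in one configuration. The geometries come from B3LYP-D3(BJ)/def2-SVP; the barriers, electronic energies in the gas phase, count from the separated molecules. The barrier of this step: 13.5 kcal/mol at B3LYP-D3(BJ)/def2-SVP; 19.4 kcal/mol at ωB97M-V/def2-TZVP; the move, +5.9 kcal/mol. That move has a median of +5.5 kcal/mol in its class (78 steps computed alike) and runs from +3.9 kcal/mol to +7.8 kcal/mol in eight of ten: this step lies inside that span. In eight of ten or more of these steps the class's median, added to the barrier at B3LYP-D3(BJ)/def2-SVP, gave the barrier at ωB97M-V/def2-TZVP to within 2.3 kcal/mol: on a next step of the class computed alike allow for that much. For this step too the sum came within the allowance: 19.0 kcal/mol, 0.4 kcal/mol from its barrier at ωB97M-V/def2-TZVP; with nothing added the two barriers lie 5.9 kcal/mol apart; this step is itself among the 78 steps counted.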